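In `C/[N:1]=[N+:9](\C)[N-:2]C(=O)C(F)(F)F.[CH:6]#[CH:4]>>C[N:1]1[N:9](C)[N:2](C(=O)C(F)(F)F)[CH:4]=[CH:6]1`, each nitrogen of the chain carries one group. N1, at one end of the chain, carries a methyl group and is joined to N9 by a double bond. N9, the central nitrogen, carries the second methyl group and a formal positive charge. N2, at the other end, carries a formal negative charge and the trifluoroacetyl group, whose carbonyl carbon is bonded directly to N2 and bears the trifluoromethyl group. The two ends of the chain are therefore different as drawn, one bearing an alkyl group and the other an acyl group. The other partner, `[CH:6]#[CH:4]`, carries only hydrogens on C6 and C4, and nothing as drawn distinguishes these two carbons from each other. One ring constitution can therefore arise, whichever carbon meets which end of the chain.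

What has to change can be read from the two sides of the reaction. The product `C[N:1]1[CH:6]=[CH:4][N:2](C(=O)C(F)(F)F)[N:9]1C` is a five-membered ring of N1, N9, N2, C4 and C6, with the three nitrogens in a row and the two carbons joined by a double bond. Two bonds form: N1-C6 at one end of the chain and N2-C4 at the other. N1-N9 drops to a single bond, and the triple bond C6-C4 becomes a double bond. N9-N2 is drawn as a single bond on both sides. The formal charges on N9 and N2 are gone in the product, where all three nitrogens are neutral as drawn and each keeps its group. At the saddle point the reacting atoms form a ring of five atoms. How high is the barrier to this ring-closing step?

Each number in a solvent rests on single points at the gas-phase geometries, in electronic energy at B3LYP-D3(BJ)/def2-SVP, and is set against the gas phase; the barrier is counted from the complex of the two partners; up to 0.5 kcal/mol counts as about the same. For this step the calculation finds a barrier of 12.8 kcal/mol in the gas phase. With the conductor-like model, acetonitrile raises the barrier by 0.8 kcal/mol; toluene raises it by 0.4 kcal/mol: the second counts as about the same as in the gas phase. With SMD, acetonitrile raises the barrier by 0.3 kcal/mol; toluene lowers it by 0.6 kcal/mol: the first counts as about the same as in the gas phase. The two continuum models part most for toluene: SMD gives a barrier 1.0 kcal/mol lower than the conductor-like model. Charges are IAO charges. The labelled atoms are N1, N9 and N2 of the nitrogen chain and C6 and C4 of the alkyne; at them N1-C6 and N2-C4 form, N1-N9 drops to a single bond, and C6-C4 goes from a triple to a double bond. At the transition state the labelled atoms bear 0.30 e less charge, signs aside, than at the reactant end of the path. In every 100 steps computed alike whose labelled atoms bear over 0.10 e less charge, signs aside, at the transition state, acetonitrile in the conductor-like model lowers the barrier in 30, raises it in 35 and leaves it about the same in 35: this step belongs to the 35 with the higher barrier; in SMD acetonitrile leaves this step's barrier about the same.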